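`C[C@H]1O[C@H:3]1[C:9]#[N:1]`

Three atoms make up the ring in which the bonds change at the saddle point: C3, C9 and N1. C3 is a carbon of the epoxide ring, C9 is the carbon of the cyano group, and N1 is its nitrogen. The whole step is `C[C@H]1O[C@H:3]1[C:9]#[N:1]>>C[C@H]1O[C@H:3]1[N+:1]#[C-:9]`.

What do the drawn structures say about the change? In the reactant `C[C@H]1O[C@H:3]1[C:9]#[N:1]` the cyano group is held to the epoxide through its carbon. In the product `[C-:9]#[N+:1][C@@H:3]1O[C@@H]1C` the same two atoms are attached through nitrogen, which now bears a formal positive charge, while the terminal carbon bears a formal negative one. C3-C9 breaks and C3-N1 forms. The epoxide ring, its oxygen and the methyl group on the neighbouring ring carbon are drawn alike on both sides of the arrow.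

Where do the geometries come from? The saddle point and the two minima beside it were optimised at B3LYP-D3(BJ)/def2-SVP in the gas phase. Every other level named below is a single point on those structures.

How is the energy counted? Throughout, energies are given in electronic energy at B3LYP-D3(BJ)/def2-SVP in the gas phase, unless something else is named, and a barrier is counted from the minimum at the reactant end of the path.

How high is the climb at the geometry's own level, and where does the path end? For the migration of the two-atom unit the calculation gives a 60.1 kcal/mol barrier in electronic energy above the minimum at the reactant end of the path at B3LYP-D3(BJ)/def2-SVP in the gas phase. Between nitrile and isonitrile it gives a reaction energy of 17.1 kcal/mol in electronic energy between the minima at the two ends of the path at B3LYP-D3(BJ)/def2-SVP in the gas phase.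

What does the dispersion term contribute? With that term left out, the calculation gives a 60.4 kcal/mol barrier in electronic energy above the minimum at the reactant end of the path at B3LYP/def2-SVP//B3LYP-D3(BJ)/def2-SVP in the gas phase. Put as a difference, at B3LYP-D3(BJ)/def2-SVP, in electronic energy, the D3(BJ) dispersion term moves the barrier, counted from the minimum at the reactant end of the path, by 0.3 kcal/mol, which counts as about the same. For the two ends of the path the calculation then gives a reaction energy of 17.3 kcal/mol in electronic energy between the minima at the two ends of the path at B3LYP/def2-SVP//B3LYP-D3(BJ)/def2-SVP in the gas phase.

What does the next level in the series give? On the same structures the result is a 56.6 kcal/mol barrier in electronic energy above the minimum at the reactant end of the path at M06-2X/def2-TZVP//B3LYP-D3(BJ)/def2-SVP in the gas phase. As a shift, set against B3LYP-D3(BJ)/def2-SVP, M06-2X/def2-TZVP//B3LYP-D3(BJ)/def2-SVP lowers the barrier, counted from the minimum at the reactant end of the path, by 3.5 kcal/mol, both in electronic energy in the gas phase. For the energy of the isonitrile against the nitrile the calculation gives a reaction energy of 17.2 kcal/mol in electronic energy between the minima at the two ends of the path at M06-2X/def2-TZVP//B3LYP-D3(BJ)/def2-SVP in the gas phase.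

And the remaining level? Here the calculation yields a 55.8 kcal/mol barrier in electronic energy above the minimum at the reactant end of the path at ωB97M-V/def2-TZVP//B3LYP-D3(BJ)/def2-SVP in the gas phase. Its reaction energy comes out as a reaction energy of 17.4 kcal/mol in electronic energy between the minima at the two ends of the path at ωB97M-V/def2-TZVP//B3LYP-D3(BJ)/def2-SVP in the gas phase. For the barrier, set against B3LYP-D3(BJ)/def2-SVP, ωB97M-V/def2-TZVP//B3LYP-D3(BJ)/def2-SVP lowers the barrier, counted from the minimum at the reactant end of the path, by 4.3 kcal/mol, both in electronic energy in the gas phase.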